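Let me begin with what the forecaster could see. It could see the structures and the list of bonds that change. It could see no number from the calculation. I put the reaction down as drawn: `N1(C[C@@](OCC(F)(F)F)([NH+:3]2CCCC2)[O-:8])[C@H](Nc2c(S1(=O)=O)c(cc(Cl)c2)Cl)C(O)=O.c1c[nH:9][c:6](cc1)=[O:10]>>[OH:8][C@@](CN1[C@H](Nc2c(S1(=O)=O)c(Cl)cc(c2)Cl)C(=O)O)([N:3]1CCCC1)OCC(F)(F)F.c1cc[c:6]([OH:10])[n:9]c1`.

I read the left side. The substrate carries a negative charge on O8 and a positive charge on N3, and both atoms sit on one carbon. H3 sits on N3. The pyridone carries H9 on N9, and O10 is double-bonded to C6. I read the right side. The former H9 sits on O8, and the former H3 sits on O10. So O8-H9 and H3-O10 form, while N3-H3 and N9-H9 break. O10-C6 falls to a single bond. The change drawn is a proton relay via 2-pyridone which converts a zwitterionic tetrahedral adduct into the neutral one.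

Now the forecaster's reasoning. It reasoned that charge separation across one carbon would be very costly. It concluded that neutralising the charges should be strongly exergonic. It expected H9 to move first, with almost no resistance. The remaining motion should be mainly H3 leaving N3 for O10. The forecaster expected that transfer to be early to moderately advanced because the overall process would be exergonic. N3-H3 should be stretched only modestly. The new H3-O10 distance should be long. A strong ionic attraction should shorten it. On the barrier, the forecaster reasoned that the ring of contacts would be in place beforehand. It thought the motion would be almost entirely that of light atoms. Loss of zero-point energy in the stretched bonds should bring the free energy barrier down further.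

I turn to the calculation. The source of both geometries and energies is OrbMol v2 (a neural network potential). The measure is gas-phase free energy (1 atm, 298 K, low modes after Grimme), from the minimum on the reactant side, if nothing else is said; in that minimum the molecules lie together as a single complex.

I take the balance of the step. Here I write down a reaction energy of -0.2 kcal/mol from the first minimum to the last, where the products lie together as one complex. At this level, from complex to complex, the step is less exergonic than the forecaster expected. How high is the climb? The step costs a barrier of 1.5 kcal/mol. The blind guess of 3.0 kcal/mol for the barrier turned out 1.5 kcal/mol too high. The barrier comes from a single starting conformer.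

Next, the bonds. The bond orders are Wiberg's, computed with GFN2-xTB. I begin on the side of H9. The reactant has an N9-H9 distance of 1.05 Å at the path's start, and the saddle point has N9-H9 of length 1.35 Å at the saddle point. That same structure carries an N9-H9 bond order of 0.36. On O8 I note an O8-H9 length of 1.15 Å at the saddle and an O8-H9 bond order of 0.50. The product has O8-H9 at 0.99 Å at the path's end. In the pyridone ring I write down an O10-C6 bond order of 1.39 at the transition state.

Now the side of H3. The saddle point carries an N3-H3 bond order of 0.69. The reactant has N3-H3 measuring 1.04 Å at the path's start, and the saddle point has N3-H3 measuring 1.10 Å at the saddle point. The guess of 1.15 Å for N3-H3 came out 0.05 Å too long. N3-H3 at the saddle point, 1.10 Å, is shorter than N9-H9, 1.35 Å.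

One bond remains. The product has H3-O10 at 1.01 Å at the product end of the path. The saddle point carries an H3-O10 bond order of 0.20 in the transition state. There I find H3-O10 at 1.48 Å at the saddle point. The guess of 1.42 Å for H3-O10 came out 0.06 Å too short. The potential mimics ωB97M-V with def2-TZVPD. One shift fitted to DFT on similar steps lowered the energy of the saddle point by three tenths of a kcal/mol.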